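The reactant `C=C[C+](C=C)C(C)C` is a small cation whose formally charged carbon carries an isopropyl group and two vinyl arms. In the labelled form `CC(C)[C+]([CH:1]=[CH2:4])[CH:3]=[CH2:7]` that central carbon bears no label. C1 and C3 stand next to it, each with one hydrogen, and each leads to a methylene end: C4 on C1, C7 on C3. The whole change is drawn as `CC(C)[C+]([CH:1]=[CH2:4])[CH:3]=[CH2:7]>>CC(C)C1=[CH:3][CH2:7][CH2:4][CH+:1]1`. C4-C7 forms as the new bond between the two methylene ends. C4-C1 drops to a single bond, and C3-C7 drops to a single bond. The ring in the drawn product `CC(C)C1=[CH:3][CH2:7][CH2:4][CH+:1]1` has five members, and the isopropyl group stays on the carbon that held the formal charge in the reactant. In that product the formal charge stands on C1, and the double bond joins C3 to the carbon with the isopropyl group.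

The drawings give no height for this step. How high is the saddle point between the two structures? Does that height change from one kind of energy to the next? And from which minimum is it counted?

The first question needs a convention: unless something else is named, an energy here is an electronic energy at ωB97M-V/def2-TZVP on geometries from B3LYP-D3(BJ)/def2-SVP in the gas phase, and a barrier is counted from the reactant at its lowest located minimum. The calculation places the step at a barrier of 6.6 kcal/mol in electronic energy above the reactant at its lowest located minimum at ωB97M-V/def2-TZVP//B3LYP-D3(BJ)/def2-SVP in the gas phase.

Zero-point energy is the energy of vibration that a molecule retains in its lowest vibrational state. With this term included, the step has a barrier of 6.1 kcal/mol in electronic energy with zero-point energy above the reactant at its lowest located minimum at ωB97M-V/def2-TZVP//B3LYP-D3(BJ)/def2-SVP in the gas phase. Going from electronic energy to electronic energy with zero-point energy at B3LYP-D3(BJ)/def2-SVP in the gas phase moves the barrier, counted from the reactant at its lowest located minimum, by 0.5 kcal/mol, which counts as about the same.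

Passing to enthalpy, the computed step has a barrier of 5.2 kcal/mol in enthalpy above the reactant at its lowest located minimum at ωB97M-V/def2-TZVP//B3LYP-D3(BJ)/def2-SVP in the gas phase. Going from electronic energy to enthalpy at B3LYP-D3(BJ)/def2-SVP in the gas phase lowers the barrier, counted from the reactant at its lowest located minimum, by 1.4 kcal/mol.

The free energy comes next, with a barrier of 7.4 kcal/mol in free energy (harmonic, 1 atm) above the reactant at its lowest located minimum at ωB97M-V/def2-TZVP//B3LYP-D3(BJ)/def2-SVP in the gas phase. Going from electronic energy to free energy (harmonic, 1 atm) at B3LYP-D3(BJ)/def2-SVP in the gas phase moves the barrier, counted from the reactant at its lowest located minimum, by 0.8 kcal/mol, which counts as about the same.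

The treatment of the low modes is the next thing to vary, and the computed value is a barrier of 7.1 kcal/mol in free energy (low modes after Grimme, 1 atm) above the reactant at its lowest located minimum at ωB97M-V/def2-TZVP//B3LYP-D3(BJ)/def2-SVP in the gas phase. Going from electronic energy to free energy (low modes after Grimme, 1 atm) at B3LYP-D3(BJ)/def2-SVP in the gas phase moves the barrier, counted from the reactant at its lowest located minimum, by 0.4 kcal/mol, which counts as about the same.

The standard state is the last variable among the kinds of energy. The calculation has a barrier of 7.4 kcal/mol in free energy (harmonic, 1 M) above the reactant at its lowest located minimum at ωB97M-V/def2-TZVP//B3LYP-D3(BJ)/def2-SVP in the gas phase, and beside it a barrier of 7.1 kcal/mol in free energy (low modes after Grimme, 1 M) above the reactant at its lowest located minimum at ωB97M-V/def2-TZVP//B3LYP-D3(BJ)/def2-SVP in the gas phase.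

Every barrier so far starts from the reactant at its lowest located minimum. The minimum at the reactant end of the path is a starting point of its own. Back in electronic energy and counted from there, the same saddle point has a barrier of 7.5 kcal/mol in electronic energy above the minimum at the reactant end of the path at ωB97M-V/def2-TZVP//B3LYP-D3(BJ)/def2-SVP in the gas phase.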